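`C(N1C[CH2:4]1)[CH:8]=[O:9]`

Which bonds have to be made and broken among C4, H4, C8 and O9 is read off the drawn reaction `C(N1C[CH2:4]1)[CH:8]=[O:9]>>C1N2C[C@@H:4]2[C@@H:8]1[OH:9]`. The bonds that change in this step: a carbon-carbon bond forms, a hydrogen-oxygen bond forms, a carbon-hydrogen bond breaks and a carbon-oxygen double bond becomes a single bond; the members of its class, steps that start from one molecule, drawn from two public data sets and recomputed here, share this pattern. Of a structure only the changing bonds, and which of them have an atom in common, decide on membership; 10 non-hydrogen atoms is the largest member's size. The reactant `[O:9]=[CH:8]CN1C[CH2:4]1` is an aldehyde and an aziridine in one molecule. Its three-membered ring consists of the nitrogen, an unlabelled methylene carbon and C4, a second methylene carbon, which carries H4 and one further hydrogen. The ring nitrogen bears a two-carbon chain outside the ring: a methylene group, then the aldehyde carbon C8, which carries one hydrogen and is doubly bonded to O9. Three bonds, through the nitrogen and the chain methylene, connect C4 to C8. In this step C4-H4 breaks and O9-H4 forms, while C8-C4 forms and O9-C8 drops to a single bond. The new C8-C4 bond closes a four-membered ring of the nitrogen, C4, C8 and the chain methylene in the product `[OH:9][C@@H:8]1CN2C[C@H:4]12`, and this ring shares the nitrogen and C4 with the three-membered ring. C4 now bears one hydrogen, and C8 bears one hydrogen and a hydroxyl group made up of O9 and the former H4. In this class one molecule passes through the saddle point; its barriers here are measured from the minimum at the reactant end of the path, at B3LYP-D3(BJ)/def2-SVP, gas phase, on that level's own geometries and harmonic frequencies. The zero-point energy is the vibrational energy left at absolute zero; the saddle point's share less the starting point's is added to the electronic barrier. The electronic barrier of this step, 87.3 kcal/mol, becomes 83.7 kcal/mol with zero-point energy: the correction amounts to -3.6 kcal/mol. 96 steps of the class are counted: their median correction is -3.5 kcal/mol, and four of five run from -4.5 kcal/mol to -2.6 kcal/mol; this step's correction lies inside that range. On a further step of the class take 3.5 kcal/mol off the electronic barrier and keep a margin of 1.0 kcal/mol: that held in at least four of five counted steps. On this step the rule predicts 83.8 kcal/mol, the calculation finds 83.7 kcal/mol, 0.1 kcal/mol away, inside the margin.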